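Notes on one step, starting from the drawing: `Cl[c:8]1o[cH:6][cH:7][cH:9]1.FC[CH:4]=[O:3]>>FC[C@@H:4]1[C@@:8]2(Cl)O[C@H:6]([CH:7]=[CH:9]2)[O:3]1`. In the furan ring, chlorine sits on C8, which is also bonded to the ring oxygen and to C9. C6 is bonded to that same ring oxygen and to C7, and it carries a hydrogen. C7 and C9 carry a hydrogen each. In the aldehyde, C4 is double-bonded to O3 and carries the fluoromethyl group, which puts fluorine on the carbon next to C4. Reading across to the product, two bonds form: C8-C4 and C6-O3. C4-O3 drops to a single bond, as do C8-C9 and C7-C6, while C9-C7 rises to a double bond. Chlorine stays on C8 and the fluoromethyl group stays on C4. C6 ends up bonded to both the old ring oxygen and O3.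

The step drawn here, read from left to right, is a hetero-Diels-Alder reaction of a diene with a heterodienophile.

The saddle point and the minima on both sides were optimised at B3LYP-D3(BJ)/def2-SVP, and every other level here is a single point on those geometries. At the saddle point the reacting atoms form a ring of six atoms, and the shape is endo. Two questions are open. How high is the barrier for this step, and what is its reaction energy? And what does each level say about the same saddle point?

A note on convention: unless the sentence names something else, read every energy as electronic energy at B3LYP-D3(BJ)/def2-SVP in the gas phase and every barrier as measured from the separated molecules.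

The calculation gives this step a barrier of 19.4 kcal/mol at B3LYP-D3(BJ)/def2-SVP in the gas phase, in electronic energy, above the separated molecules. For the two sides it has a 1.0 kcal/mol reaction energy at B3LYP-D3(BJ)/def2-SVP in the gas phase, in electronic energy, between the separate, relaxed molecules of the two sides.

Now the same functional with the other basis set. This saddle point comes out with a barrier of 23.8 kcal/mol at B3LYP-D3(BJ)/def2-TZVP//B3LYP-D3(BJ)/def2-SVP in the gas phase, in electronic energy, above the separated molecules. The two sides show a 6.7 kcal/mol reaction energy at B3LYP-D3(BJ)/def2-TZVP//B3LYP-D3(BJ)/def2-SVP in the gas phase, in electronic energy, between the separate, relaxed molecules of the two sides. With B3LYP-D3(BJ)/def2-SVP as the reference, B3LYP-D3(BJ)/def2-TZVP//B3LYP-D3(BJ)/def2-SVP gives a barrier, counted from the separated molecules, that is 4.4 kcal/mol higher, in electronic energy in the gas phase.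

Next, another functional, back on the basis set of the geometries. Here the step has a barrier of 16.0 kcal/mol at PBE0-D3(BJ)/def2-SVP//B3LYP-D3(BJ)/def2-SVP in the gas phase, in electronic energy, above the separated molecules. Its two sides show a -6.2 kcal/mol reaction energy at PBE0-D3(BJ)/def2-SVP//B3LYP-D3(BJ)/def2-SVP in the gas phase, in electronic energy, between the separate, relaxed molecules of the two sides. With B3LYP-D3(BJ)/def2-SVP as the reference, PBE0-D3(BJ)/def2-SVP//B3LYP-D3(BJ)/def2-SVP gives a barrier, counted from the separated molecules, that is 3.4 kcal/mol lower, in electronic energy in the gas phase.

The last level differs from the geometries' own in both functional and basis set. The step now has a barrier of 25.5 kcal/mol at ωB97X-D/def2-TZVP//B3LYP-D3(BJ)/def2-SVP in the gas phase, in electronic energy, above the separated molecules. For its two sides there is a 2.8 kcal/mol reaction energy at ωB97X-D/def2-TZVP//B3LYP-D3(BJ)/def2-SVP in the gas phase, in electronic energy, between the separate, relaxed molecules of the two sides. With B3LYP-D3(BJ)/def2-SVP as the reference, ωB97X-D/def2-TZVP//B3LYP-D3(BJ)/def2-SVP gives a barrier, counted from the separated molecules, that is 6.1 kcal/mol higher, in electronic energy in the gas phase. Outside that comparison, ωB97M-V/def2-TZVP, which benchmarks usually find more accurate, gives this step a barrier of 21.6 kcal/mol and a reaction energy of -2.2 kcal/mol on the same geometries. In electronic energy the step is therefore downhill, not uphill.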